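`[H]/N=C(\N)[N:9](C)[CH2:1][CH2:6]C`

Three groups sit on the nitrogen N9: a methyl group, the central carbon of the guanidine unit, and a propyl chain. The chain is joined to N9 through C1, a methylene carbon that carries the hydrogen H1 and one further hydrogen. Its neighbour in the chain is C6, another methylene carbon, and C6 ends in a methyl group. The central carbon of the guanidine unit also bears two other nitrogens, one doubly bonded and one singly bonded, and neither is labelled as reacting. The step as drawn is `[H]/N=C(\N)[N:9](C)[CH2:1][CH2:6]C>>[H]/N=C(N)/[N+:9](C)=[C-:1]/[H].C[CH3:6]`.

The drawing gives the bonds that change. C6-H1 forms, C1-H1 breaks and C1-C6 breaks, so H1 passes from C1 to C6 and the two carbons part. C6 leaves with its methyl group as ethane. C1 keeps N9 and one hydrogen, and C1-N9 rises to a double bond, with a positive formal charge drawn on N9 and a negative one on C1. The methyl group on N9 stays in place.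

A forecaster saw only the structures and reasoned from them. The forecaster reasoned that two bonds would be lost and only one gained. It thought that the lone pair of N9 should compensate in part at C1, and that the step should still be strongly endothermic. The forecaster pictured the reverse direction as an insertion of C1 into a carbon-hydrogen bond of ethane. It expected the barrier to lie only somewhat above the reaction energy, since that insertion should need only a small climb of its own. The forecaster pictured H1 bridging the two carbons while C1-C6 would still be long, and it concluded that the cleavage of C1-C6 should lead the migration of H1. Since the step should be strongly endothermic, the transition state would resemble the product side, and the forecaster judged it late. The forecaster expected a single continuous stage, with staggered bond changes and no intermediate between them.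

The path can now be followed from the reactant end. Unless something else is named, an energy here is an electronic energy at B3LYP-D3(BJ)/def2-SVP in the gas phase, and a barrier is counted from the minimum at the reactant end of the path. The bond orders are of Wiberg's kind, in the IAO basis.

Where does the transition state lie? The transition state comes at 35% of the stretch of the path in which the bonds change. The transition state has a ring of three atoms, C1, C6 and H1, and C1-N9 lies outside it. The atoms to look at there are H1, between its two carbons, and the pair C1 and C6 themselves. At 35% of the stretch of the path in which the bonds change the electronic energy at B3LYP-D3(BJ)/def2-SVP in the gas phase is 73.8 kcal/mol above the minimum at the reactant end of the path, with C6-H1 at 1.45 Å (bond order 0.29), C1-H1 at 1.20 Å (0.65), C1-C6 at 2.27 Å (0.52).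

For the height of this saddle point, the calculation gives a barrier in electronic energy above the minimum at the reactant end of the path at B3LYP-D3(BJ)/def2-SVP in the gas phase that comes to 73.8 kcal/mol. Beside it stands a barrier in electronic energy above the minimum at the reactant end of the path at ωB97M-V/def2-TZVP//B3LYP-D3(BJ)/def2-SVP in the gas phase that comes to 79.5 kcal/mol. On the height of the barrier, the blind forecast of 80.0 kcal/mol for the barrier in electronic energy above the minimum at the reactant end of the path at B3LYP-D3(BJ)/def2-SVP in the gas phase was 6.2 kcal/mol too high. The blind forecast that the transition state would be late does not hold: judged by how far the bond changes have come, the transition state is early.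

Do the bonds change together or one after the other? As to the sequence, the forecast that C1-C6 would change before C6-H1 along the path has the numbers leaning in its favour: they put C1-C6 ahead, though not by enough on every measure for a firm call. C1-C6 is half changed at 36% of the stretch of the path in which the bonds change; C6-H1 is half changed at 41% of that stretch. C1-H1 is half changed at 41% of that stretch. At the transition state, C1-C6 is further along than C6-H1. At the transition state, C1-C6 is further along than C1-H1.

The place to look at next is again H1 between its two carbons, along with the gap between C1 and C6. Past the saddle point, at 76% of the stretch of the path in which the bonds change the electronic energy at B3LYP-D3(BJ)/def2-SVP in the gas phase is 58.3 kcal/mol above the minimum at the reactant end of the path, with C6-H1 at 1.11 Å (bond order 0.84), C1-H1 at 1.75 Å (0.11), C1-C6 at 2.63 Å (0.09). The point at 76% of that stretch is not the path's end: its energy stands 8.6 kcal/mol above the minimum at the product end of the path. Over the whole step the calculation finds a reaction energy of 49.7 kcal/mol in electronic energy between the minima at the two ends of the path at B3LYP-D3(BJ)/def2-SVP in the gas phase. At this level, the barrier lies further above the reaction energy than the forecaster expected. The blind forecast that the path would run in one stage holds: the path runs in one stage.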